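`COC[C@H:4](C)[C:1](=O)[N:2]=[N+:6]=[N-:9]>>COC[C@H:4](C)[N:2]=[C:1]=O.[N:6]#[N:9]`

`CC(C)(C)[C@@H:4](C)[C:1](=O)[N:2]=[N+:6]=[N-:9]>>CC(C)(C)[C@@H:4](C)[N:2]=[C:1]=O.[N:6]#[N:9]`

As drawn, from left to right, either reaction is a Curtius rearrangement.

The single change between the two structures lies on C4: the methoxymethyl member carries a methoxymethyl group there, and the tert-butyl member carries a tert-butyl group. Each reactant is an acyl azide. C4 bears one hydrogen, one methyl group and the varied group, and its fourth bond goes to the carbonyl carbon C1. C1 carries the carbonyl oxygen and N2, the azide nitrogen nearest the carbonyl. N2 is joined to N6, and N6 to the terminal nitrogen N9. The methoxymethyl group is bonded to C4 through its methylene carbon, with the oxygen next to that carbon; the tert-butyl group is bonded to C4 through a quaternary carbon bearing three methyl groups. In both reactions one bond forms and two break: C4-N2 forms, C4-C1 breaks and N2-N6 breaks. C1-N2 rises to a double bond, and N6-N9 to a triple bond. The varied group therefore stands on an atom that both gains and loses a bond, and C4 keeps its hydrogen, its methyl group and the varied group. The products of each reaction are an isocyanate, with N2 bonded to C4 and C1, and dinitrogen, made up of N6 and N9.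

All barriers here are electronic energies in the gas phase; the geometries come from B3LYP-D3(BJ)/def2-SVP for both levels; which barrier is the lower is said only for gaps over 1.0 kcal/mol; the zero of both barriers is the reactant at its lowest located minimum. The methoxymethyl member's barrier stands at 35.7 kcal/mol and the tert-butyl member's at 33.9 kcal/mol at B3LYP-D3(BJ)/def2-SVP: the tert-butyl member has the lower barrier, by 1.8 kcal/mol. The methoxymethyl member comes to a barrier of 30.1 kcal/mol at B3LYP-D3(BJ)/def2-TZVP, the tert-butyl member to one of 28.6 kcal/mol; the gap is 1.5 kcal/mol, and the lower barrier is the tert-butyl member's. Between B3LYP-D3(BJ)/def2-SVP and B3LYP-D3(BJ)/def2-TZVP the two barriers move by -5.6 kcal/mol (the methoxymethyl member) and -5.3 kcal/mol (the tert-butyl member); taken as the tert-butyl member's barrier less the methoxymethyl member's, the gap is -1.8 kcal/mol at B3LYP-D3(BJ)/def2-SVP and -1.5 kcal/mol at B3LYP-D3(BJ)/def2-TZVP, a move of 0.3 kcal/mol. With 297 pairs of 203 reactions of this class counted, the sizes of the moves have these medians: 5.7 kcal/mol for a barrier, 0.2 kcal/mol for a gap; for eight of ten gaps the move is 0.6 kcal/mol or less; 146 of the pairs have a gap that is called at B3LYP-D3(BJ)/def2-SVP: at B3LYP-D3(BJ)/def2-TZVP the order is kept in 129 of these, turned round in none and too close to call in 17; this pair is one of those counted. If a further pair of this class is in question, the gap at B3LYP-D3(BJ)/def2-SVP stands for the gap at B3LYP-D3(BJ)/def2-TZVP, give or take 0.6 kcal/mol in eight cases of ten; the barriers themselves move at least twice as far: 5.7 kcal/mol in the median against 0.2 kcal/mol; these numbers leave aside how near either level comes to the truth. For this pair the gap's move is 0.3 kcal/mol: within the 0.6 kcal/mol that covers eight cases of ten; the pair's order holds: the tert-butyl member has the lower barrier at B3LYP-D3(BJ)/def2-SVP and at B3LYP-D3(BJ)/def2-TZVP.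

How often such an estimate holds was counted on some computed cases of the class; for further cases it may hold less often.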